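In the step `[CH:8]#[N+:2][CH2-:1].C[C:5]#[C:4]c1ccccc1Cl>>C[C:5]1=[C:4](c2ccccc2Cl)[CH:8]=[N:2][CH2:1]1`, C5 of the alkyne bears a methyl group and C4 bears a chlorophenyl ring, its chlorine ortho to the triple bond, while N2 of the other molecule stands between a methylene carbon, C1, and a carbon with one hydrogen, C8. Partner A is `[CH:8]#[N+:2][CH2-:1]`, which bears C1, N2 and C8, and partner B is `C[C:5]#[C:4]c1ccccc1Cl`, which bears C4 and C5. The step drawn here, read from left to right, is a 1,3-dipolar cycloaddition of a nitrile ylide to an alkyne. Two bonds must form, C8-C4 and C1-C5, and none must break. The drawn product holds a ring of five atoms.

The forecaster reasoned that C1 would carry most of the negative charge and, probably mistakenly, that C8 would be the electrophilic end; in a simple nitrile ylide that carbon is usually the nucleophilic end. From its premise it reasoned that C1 would attach to C5, so that the aryl ring on C4 could spread the charge developing there. It concluded that C1-C5 would run ahead of C8-C4 at the transition state and that C8-C4 would stay noticeably longer. The forecaster judged partner A highly reactive and partner B activated by its aryl ring, and it expected a low barrier above the complex.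

The saddle point between the two ends of the path has a single imaginary frequency of 385i cm-1. Its geometry shows lengths of 2.48 Å for C8-C4 and 2.41 Å for C1-C5 at the transition state. The forecast of 2.60 Å for C8-C4 is 0.12 Å longer than the calculated value and counts as a hit. For the other forming bond, the forecast of 2.20 Å for C1-C5 is 0.21 Å shorter than the calculated value. The path ends with C8-C4 at 1.48 Å at the product end of the path and C1-C5 at 1.51 Å.

Bond orders are Wiberg bond orders in the IAO basis and charges are IAO charges, at B3LYP-D3(BJ)/def2-SVP. How far have the two forming bonds come by this measure? The bond order of C8-C4 at the transition state, 0.18, and that of C1-C5, 0.23, are about the same. On average the two forming bonds stand at 20% of their change in bond order at the transition state. Within the partners, the optimised structure has a C4-C5 bond order of 2.51 and an N2-C1 bond order of 1.45. This is an early transition state, and the path runs in one stage. On the relative progress of the two forming bonds, the blind forecast that C1-C5 would be further along than C8-C4 at the transition state has the numbers leaning in its favour: they put C1-C5 slightly ahead, though not by enough on every measure for a firm call.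

How high is the barrier? What follows is enthalpy at ωB97M-V/def2-TZVP on geometries from B3LYP-D3(BJ)/def2-SVP in the gas phase, with each barrier counted from the complex of the two partners, wherever nothing else is named. The calculation gives a 14.1 kcal/mol barrier at ωB97M-V/def2-TZVP//B3LYP-D3(BJ)/def2-SVP in the gas phase, in enthalpy, above the complex of the two partners. The blind forecast of 8.0 kcal/mol for the barrier in enthalpy above the complex of the two partners at ωB97M-V/def2-TZVP//B3LYP-D3(BJ)/def2-SVP in the gas phase lies 6.1 kcal/mol under the calculated value. What does it cost to bend each partner into shape? The electronic distortion energy of partner B at B3LYP-D3(BJ)/def2-SVP in the gas phase, 8.8 kcal/mol, is smaller than that of partner A, 10.9 kcal/mol. Against this cost stands an electronic interaction energy of -11.9 kcal/mol between the two distorted partners at the transition state at B3LYP-D3(BJ)/def2-SVP in the gas phase. Where does the step end? The product lies at the close of the path, with a -86.0 kcal/mol reaction energy at ωB97M-V/def2-TZVP//B3LYP-D3(BJ)/def2-SVP in the gas phase, in enthalpy, between the minima at the two ends of the path.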